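Two bonds carry the skeletal change in `C=[C:2]1N[CH:5]=[CH:3][C:9]1=[O:1]>>C=[C:2]1N[CH:5]1[CH:3]=[C:9]=[O:1]`: C2-C5 forms and C9-C2 breaks. In the reactant `C=[C:2]1N[CH:5]=[CH:3][C:9]1=[O:1]`, C2 bears the exocyclic methylene group and sits in a five-membered ring between the nitrogen atom and the carbonyl carbon C9. C5 is the ring carbon on the other side of the nitrogen, and it is joined to C3 by a double bond. In the product `C=[C:2]1N[CH:5]1[CH:3]=[C:9]=[O:1]`, C2, the nitrogen atom and C5 make up a three-membered ring, and C5 carries a side chain. Within that chain C9-C3 rises to a double bond, while C5-C3 drops to a single bond. C9 keeps its oxygen O1 and now holds two cumulated double bonds.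

At the saddle point, four of the five labelled atoms form a ring, and C9-O1, a bond that changes only in its computed order, lies outside it. The saddle point and the minima on both sides of it were optimised at B3LYP-D3(BJ)/def2-SVP in the gas phase. The other levels considered here are single points on those geometries.

What remains open is a matter of numbers. How high is the barrier for this ring contraction? How far does the value depend on the level chosen for the energy? What does the step cost between its two end points? A convention comes before any value: unless something else is named, an energy here is an electronic energy at B3LYP-D3(BJ)/def2-SVP in the gas phase, and a barrier is counted from the minimum at the reactant end of the path.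

For the barrier, on the geometries optimised at B3LYP-D3(BJ)/def2-SVP, the saddle point's and those of the minima on both sides, the barrier in electronic energy above the minimum at the reactant end of the path in the gas phase comes to 93.9 kcal/mol at B3LYP-D3(BJ)/def2-SVP, 93.4 kcal/mol at B3LYP/def2-SVP, 90.5 kcal/mol at M06-2X/def2-TZVP and 91.4 kcal/mol at ωB97M-V/def2-TZVP.

The reaction energies come next, in the same order of levels. At the geometry's own level the calculation finds a 53.2 kcal/mol reaction energy in electronic energy between the minima at the two ends of the path at B3LYP-D3(BJ)/def2-SVP in the gas phase. The second entry is a 52.1 kcal/mol reaction energy in electronic energy between the minima at the two ends of the path at B3LYP/def2-SVP//B3LYP-D3(BJ)/def2-SVP in the gas phase. The third level yields a 45.7 kcal/mol reaction energy in electronic energy between the minima at the two ends of the path at M06-2X/def2-TZVP//B3LYP-D3(BJ)/def2-SVP in the gas phase. The fourth returns a 47.7 kcal/mol reaction energy in electronic energy between the minima at the two ends of the path at ωB97M-V/def2-TZVP//B3LYP-D3(BJ)/def2-SVP in the gas phase.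

There remain the shifts of the barrier against the geometry's own level. In electronic energy in the gas phase, the change from B3LYP-D3(BJ)/def2-SVP to B3LYP/def2-SVP//B3LYP-D3(BJ)/def2-SVP moves the barrier, counted from the minimum at the reactant end of the path, by 0.5 kcal/mol, which counts as about the same. In electronic energy in the gas phase, the change from B3LYP-D3(BJ)/def2-SVP to M06-2X/def2-TZVP//B3LYP-D3(BJ)/def2-SVP lowers the barrier, counted from the minimum at the reactant end of the path, by 3.4 kcal/mol. In electronic energy in the gas phase, the change from B3LYP-D3(BJ)/def2-SVP to ωB97M-V/def2-TZVP//B3LYP-D3(BJ)/def2-SVP lowers the barrier, counted from the minimum at the reactant end of the path, by 2.5 kcal/mol.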